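`[H]/N=[C:2](/O)[C:7](C)(C)[C:8](N)=[O:3]`

Four atoms make up the ring in which the bonds change at the saddle point: C2, C7, C8 and O3. The step is `[H]/N=[C:2](/O)[C:7](C)(C)[C:8](N)=[O:3]>>[H]/N=[C:2](/O)[O:3][C:8](N)=[C:7](C)C`. In the reactant `[H]/N=[C:2](/O)[C:7](C)(C)[C:8](N)=[O:3]`, the quaternary carbon C7 carries two methyl groups and joins two functional carbons. One is C2, which bears an imine nitrogen and a hydroxyl group. The other is C8, the carbon of a primary amide whose carbonyl oxygen is O3. In the product `[H]/N=[C:2](/O)[O:3][C:8](N)=[C:7](C)C`, C2 has left C7 and sits on O3. Read from the drawn structures, C2-O3 forms and C7-C2 breaks. C7-C8 rises to a double bond, and C8-O3 drops to a single bond. The group on C2 thus migrates from carbon to oxygen across the amide unit, and the amide carbonyl becomes an enol-type carbon-carbon double bond that carries the amino group and the new oxygen substituent.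

Two questions are open once the bond changes are settled. How high is the barrier for passing through this ring of four reacting atoms? And how far does the number differ when the energy is evaluated at other levels of theory on the same set of optimised structures? A convention is needed before any energy is quoted: barriers are counted from the minimum at the reactant end of the path; unless something else is named they are given in electronic energy, in the gas phase, at B3LYP-D3(BJ)/def2-SVP.

For the climb to the saddle point, the barrier in electronic energy above the minimum at the reactant end of the path in the gas phase, always with the saddle point and the minima on both sides as optimised at B3LYP-D3(BJ)/def2-SVP, comes to 73.7 kcal/mol at B3LYP-D3(BJ)/def2-SVP, 74.2 kcal/mol at M06-2X/def2-TZVP and 74.0 kcal/mol at ωB97M-V/def2-TZVP. The energy of the product side is the next quantity, and the calculation yields a reaction energy in electronic energy between the minima at the two ends of the path at B3LYP-D3(BJ)/def2-SVP in the gas phase that comes to 29.1 kcal/mol.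

What do the single points on these structures add? For the product side they give a reaction energy in electronic energy between the minima at the two ends of the path at M06-2X/def2-TZVP//B3LYP-D3(BJ)/def2-SVP in the gas phase that comes to 27.2 kcal/mol. As for the barrier, going from B3LYP-D3(BJ)/def2-SVP to M06-2X/def2-TZVP//B3LYP-D3(BJ)/def2-SVP, in electronic energy in the gas phase, moves the barrier, counted from the minimum at the reactant end of the path, by 0.5 kcal/mol, which counts as about the same. Next comes a reaction energy in electronic energy between the minima at the two ends of the path at ωB97M-V/def2-TZVP//B3LYP-D3(BJ)/def2-SVP in the gas phase that comes to 29.7 kcal/mol. Here, going from B3LYP-D3(BJ)/def2-SVP to ωB97M-V/def2-TZVP//B3LYP-D3(BJ)/def2-SVP, in electronic energy in the gas phase, moves the barrier, counted from the minimum at the reactant end of the path, by 0.3 kcal/mol, which counts as about the same.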